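A: For `CC(C)(C)[C:7](=[O:2])[N-:4][N+:8]#[C:3]c1cccc(Cl)c1>>CC(C)(C)[c:7]1[o:2][c:3](-c2cccc(Cl)c2)[n:8][n:4]1`, how high is the barrier, and how far does that number differ from level to level?

B: Start with the bonds. One new bond is drawn, C3-O2, and nothing breaks as drawn. The neighbouring bonds are redrawn around it: C7-O2 drops to a single bond, N4-C7 rises to a double bond, and C3-N8, a triple bond on the left, ends as a bond within the ring. Now read the left side atom by atom. O2 is double-bonded to C7, and C7 carries the tert-butyl group and is joined to N4, which bears the formal negative charge. N8 bears the formal positive charge, and C3 carries the chlorophenyl group. Joining C3 to O2 closes a ring of five atoms: O2, C7, N4, N8 and C3.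

As drawn, from left to right, this step is a ring closure of an N-acyl nitrile imine to a 1,3,4-oxadiazole.

Two questions are open. How high is the saddle point above the reactant, and how much energy separates the reactant from the product? The saddle point and the minima on both sides were optimised at B3LYP-D3(BJ)/def2-SVP in gas phase, and each other level is a single point on those same structures.

What follows is electronic energy at B3LYP-D3(BJ)/def2-SVP in the gas phase, with each barrier counted from the reactant at its lowest located minimum, wherever nothing else is named. For this step the calculation gives a barrier of 6.3 kcal/mol above the reactant at its lowest located minimum, in electronic energy at B3LYP-D3(BJ)/def2-SVP in the gas phase. Between the two ends of the step lies a -33.3 kcal/mol reaction energy between the reactant and the product, each at its lowest located minimum, in electronic energy at B3LYP-D3(BJ)/def2-SVP in the gas phase.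

Now the single points, one level after another. What barrier does B3LYP-D3(BJ)/6-31G(d) give? On those same geometries the calculation yields a barrier of 4.2 kcal/mol above the reactant at its lowest located minimum, in electronic energy at B3LYP-D3(BJ)/6-31G(d)//B3LYP-D3(BJ)/def2-SVP in the gas phase. For the whole step it has a -37.2 kcal/mol reaction energy between the reactant and the product, each at its lowest located minimum, in electronic energy at B3LYP-D3(BJ)/6-31G(d)//B3LYP-D3(BJ)/def2-SVP in the gas phase. From B3LYP-D3(BJ)/def2-SVP to B3LYP-D3(BJ)/6-31G(d)//B3LYP-D3(BJ)/def2-SVP the barrier, counted from the reactant at its lowest located minimum, falls by 2.1 kcal/mol; both barriers are in electronic energy in the gas phase.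

That leaves PBE0-D3(BJ)/def2-TZVP: what does it say of the same saddle point? Here the ring closure has a barrier of 6.3 kcal/mol above the reactant at its lowest located minimum, in electronic energy at PBE0-D3(BJ)/def2-TZVP//B3LYP-D3(BJ)/def2-SVP in the gas phase. Reactant and product are separated by a -38.7 kcal/mol reaction energy between the reactant and the product, each at its lowest located minimum, in electronic energy at PBE0-D3(BJ)/def2-TZVP//B3LYP-D3(BJ)/def2-SVP in the gas phase. From B3LYP-D3(BJ)/def2-SVP to PBE0-D3(BJ)/def2-TZVP//B3LYP-D3(BJ)/def2-SVP the barrier, counted from the reactant at its lowest located minimum, moves by 0.0 kcal/mol: the two values count as about the same; both barriers are in electronic energy in the gas phase.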